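`Cl[C:6]#[N+:4][O-:5].C[C@H](Br)[CH:1]=[O:9]`

Bonds to make, bonds to lose order: all of it happens among C6, N4, O5, C1 and O9 in `Cl[C:6]#[N+:4][O-:5].C[C@H](Br)[CH:1]=[O:9]>>C[C@H](Br)[C@@H:1]1[O:5][N:4]=[C:6](Cl)[O:9]1`. As drawn, from left to right, this step is a 1,3-dipolar cycloaddition of a nitrile oxide to a carbonyl group.

The left molecule, `Cl[C:6]#[N+:4][O-:5]`, is the nitrile oxide, a chain of C6, N4 and O5 with a chlorine on C6. C6 is triple-bonded to N4, N4 carries the formal plus charge and O5 the formal minus charge, and the molecule as a whole is neutral. O5 is a terminal oxygen, bonded to N4 alone, and chlorine is the one other neighbour of C6.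

The right molecule, `C[C@H](Br)[CH:1]=[O:9]`, is an aldehyde: C1 is double-bonded to O9 and carries one hydrogen. Its third neighbour is a carbon bearing a bromine, a methyl group and a hydrogen. That carbon is a stereocentre with a defined configuration as drawn, the same arrangement on both sides of the arrow, and none of its bonds changes.

Note to self, keep the two oxygens apart. Two bonds form: C6-O9 closes between the chlorine-bearing carbon and the aldehyde oxygen, and O5-C1 closes between the terminal oxygen and the aldehyde carbon. C6-N4 drops to a double bond, and O9-C1 drops to a single bond.

New in `C[C@H](Br)[C@@H:1]1[O:5][N:4]=[C:6](Cl)[O:9]1`: a ring of five atoms, reading C1, O5, N4, C6, O9 around it, with no formal charges. C6 now bears chlorine, O9 and the double bond to N4. C1 now bears O5, O9, its hydrogen and the bromine-bearing carbon, and is drawn as a new stereocentre.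

Both barriers count from the separated molecules, at B3LYP-D3(BJ)/def2-SVP in the gas phase, with geometries and harmonic frequencies of that level; in this class two molecules meet at the saddle point. Vibrations keep half a quantum each even at absolute zero: the zero-point energy; its change on the way to the saddle point goes into the barrier. A correction of +0.9 kcal/mol leads from 6.8 kcal/mol in electronic energy to 7.7 kcal/mol with zero-point energy. 47 reactions of the class are counted: their median correction is +1.0 kcal/mol, and four of five run from +0.7 kcal/mol to +1.7 kcal/mol. A margin of 0.7 kcal/mol around the electronic barrier plus 1.0 kcal/mol took in at least four in five of these reactions: keep it for a further reaction. Here: 7.8 kcal/mol by the sum, 7.7 kcal/mol by the calculation: 0.1 kcal/mol apart, inside the margin.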